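Let us put the reaction on the board: `CC[N:3]=[N+:2]=[N-:5].c1cc([C:4]#[CH:6])co1>>CC[n:3]1[n:2][n:5][cH:6][c:4]1-c1ccoc1`. We have two bonds to make, N3-C4 and N5-C6, and as drawn no bond has to be broken outright. We look at the left-hand side. The azide is a chain of three nitrogens, N3, N2 and N5, with the ethyl group on N3, a formal plus charge on N2 and a formal minus charge on N5. The alkyne has a triple bond between C4 and C6; C4 bears the furan ring and C6 bears a hydrogen. Now we look at the right-hand side. The same five atoms, N3, N2, N5, C6 and C4, are linked into one ring, and the formal charges are gone. N3 is joined to C4, so the ethyl group and the furan ring stand on neighbouring ring atoms. N5 is joined to C6, so the end of the chain is bonded to the carbon that bears the hydrogen. C4-C6 is triple on the left and a ring bond on the right, and N3-N2 and N2-N5 are ring bonds on the right too. As drawn, from left to right, this step is a 1,3-dipolar cycloaddition of an azide to an alkyne.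

Two things stay open on this board: where the transition state lies, and how high it stands. Before any number goes up, unless something else is named, barriers are counted from the complex of the two partners and given in electronic energy, in the gas phase, at B3LYP-D3(BJ)/def2-SVP. Likewise, the bond orders are of Wiberg's kind, in the IAO basis and the charges are IAO charges.

We put one finger on N3 and C4 and another on N5 and C6: in the calculation, the point at 3% of the stretch of the path in which the bonds change has an electronic energy at B3LYP-D3(BJ)/def2-SVP in the gas phase of 13.8 kcal/mol above the complex of the two partners, with 2.48 Å for N3-C4 (bond order 0.08), 2.45 Å for N5-C6 (0.09). We keep N2 in view as well, the atom between N3 and N5.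

Where does the transition state lie? The transition state comes at 29% of the stretch of the path in which the bonds change, and at the transition state the two forming bonds stand, on average, at 22% of their change in bond order; under 40% counts as early and over 60% as late, so it is early; the per cent of the stretch measures something else, the place on the way.

How high does that point stand? The calculation gives a 20.1 kcal/mol barrier in electronic energy above the complex of the two partners at B3LYP-D3(BJ)/def2-SVP in the gas phase. Beside it stands a 23.9 kcal/mol barrier in electronic energy above the complex of the two partners at ωB97M-V/def2-TZVP//B3LYP-D3(BJ)/def2-SVP in the gas phase. Along the path the bonds change in one stage.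

Now we return to the same two pairs of atoms, N3 with C4 and N5 with C6. Where do they stand further along the stretch? The point at 52% of the stretch of the path in which the bonds change has an electronic energy at B3LYP-D3(BJ)/def2-SVP in the gas phase of 9.9 kcal/mol above the complex of the two partners, with 2.00 Å for N3-C4 (bond order 0.56), 1.85 Å for N5-C6 (0.71). The path goes on beyond the point at 52% of that stretch: the energy there is still 78.1 kcal/mol above the minimum at the product end of the path. The calculation finds a reaction energy of -68.2 kcal/mol in electronic energy between the minima at the two ends of the path at B3LYP-D3(BJ)/def2-SVP in the gas phase.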